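Study note for later, the reaction as drawn: `[Cl:5][C:8][Cl:1].O=C1CCC[CH:3]=[C:7]1F>>O=C1CCC[C@@H:3]2[C@:8]([Cl:5])([Cl:1])[C@:7]12F`.

Start with what sits on the reacting atoms. In the enone `O=C1CCC[CH:3]=[C:7]1F`, the ring double bond runs between C3 and C7. C7 is the alpha carbon: it carries the fluorine and is bonded to the ketone carbon. C3 is the beta carbon: it carries one hydrogen and is bonded to a ring methylene. So one end of the double bond has a halogen and a carbonyl neighbour, and the other has a hydrogen and a plain carbon chain. The ring is six-membered: the ketone carbon, three methylene carbons, C3 and C7.

The partner `[Cl:5][C:8][Cl:1]` is dichlorocarbene. C8 is drawn with just two bonds, to Cl5 and Cl1, and with no formal charge.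

Now the other side of the arrow. In the product `O=C1CCC[C@@H]2C(Cl)(Cl)[C@]12F`, C8 has four bonds: to Cl5, Cl1, C3 and C7. C3, C7 and C8 make up a three-membered ring, and this ring shares the C3-C7 edge with the six-membered ring. The skeleton is therefore a bicycle of seven carbons, with the ketone still in place next to C7.

Reading the changes off the two sides: C8-C3 forms, C8-C7 forms, and C3-C7 drops to a single bond. Two bonds form and none breaks as drawn. The fluorine stays on C7, which ends up bonded to C3, C8, the ketone carbon and fluorine. C3 keeps its hydrogen, and both chlorines stay on C8. The ketone carbon-oxygen double bond and the three methylene carbons are drawn the same on both sides. C3 and C7 are stereocentres in the product as drawn.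

So how high is the pass for this addition?

No structure was relaxed in a solvent: each number there rests on single points at the gas-phase geometries and is set against the gas phase; energies are electronic, at B3LYP-D3(BJ)/def2-SVP, the barrier counted from the complex of the two partners; 0.5 kcal/mol or less counts as about the same. For the addition of C8 across C3-C7, the calculation gives a barrier of 1.1 kcal/mol in the gas phase. Acetonitrile raises the barrier by 0.3 kcal/mol in the conductor-like model and leaves it unchanged to the tenth of a kcal/mol in SMD: both count as about the same as in the gas phase. Toluene raises the barrier by 0.2 kcal/mol in the conductor-like model and leaves it unchanged to the tenth of a kcal/mol in SMD: both count as about the same as in the gas phase. In the conductor-like model the barrier comes out about the same in acetonitrile and in toluene: 0.1 kcal/mol apart. The charges are IAO charges. The labelled atoms are C3 and C7, the two ends of the ring double bond, then C8, the carbene carbon, and Cl5 and Cl1 on it; C8-C3 and C8-C7 form, and C3-C7 drops to a single bond. The labelled atoms bear about as much charge, whatever its sign, at the transition state as at the reactant end of the path. Of every 100 steps computed alike whose labelled atoms bear about as much charge, signs aside, at the transition state, acetonitrile in the conductor-like model lowers the barrier in 51, leaves it about the same in 33 and raises it in 16: this step is one of the 33 with about the same barrier; in SMD acetonitrile leaves this step's barrier about the same.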